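On seeing `O=C1C[C@@H:9]2[NH:1][C@:3]12[CH3:8]` beside `O=C1C[CH-:9][NH2+:1][C:3]1=[CH2:8]`, the forecaster thought of the product before anything else. It reasoned that a species drawn with a positive nitrogen and a negative carbon would be a poor thing to make with no medium around it. The forecaster concluded that the step should cost a great deal of energy and that the barrier should be no smaller than that cost.

What has to happen is plain from the drawings. H8 leaves the methyl carbon C8, so C8-H8 breaks. It ends on the ring nitrogen, where N1-H8 forms. In the three-membered ring C3-C9 breaks, and C8 becomes an exocyclic methylene carbon on C3.

The forecaster pictured the moving hydrogen in a cramped arrangement with C8, C3 and N1. It reasoned that the angle at the hydrogen would be acute and that both partial bonds to it would be long. It argued that the methyl group would offer no acidity to help the transfer. The opening of the small rings was expected to help only slightly. The forecaster therefore expected a very high barrier. It also reasoned that a product lying so much above the reactant should pull the transition state toward itself, that the bond from C8 to the hydrogen should already be stretched there, and that the bond from nitrogen to the hydrogen should be largely made.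

What must be known first is where H8 sits at the saddle point. From the starting value, C8-H8 at 1.10 Å at the reactant end of the path, the optimised saddle point arrives at C8-H8 at 1.54 Å at the transition state. On this bond, the forecast of 1.42 Å for C8-H8 was 0.12 Å too short, which counts as a hit. And the other side of the hydrogen? The new contact stands as N1-H8 at 1.31 Å, on its way to N1-H8 at 1.02 Å at the product end of the path. The blind forecast of 1.30 Å for N1-H8 at the transition state was 0.01 Å too short, which counts as a hit.

Is the ring bond still there at that point? The geometry has C3-C9 at 1.53 Å at the reactant end of the path and C3-C9 at 2.07 Å at the transition state.

Which motion carries the molecule over the top? The saddle point has a single imaginary frequency of 1800i cm-1. Within that mode, of the stretching of the three forming and breaking bonds in the imaginary mode, N1-H8 makes up 52%, and of the stretching of the three forming and breaking bonds in the imaginary mode, C8-H8 makes up 47%. For the ring bond, of the stretching of the three forming and breaking bonds in the imaginary mode, C3-C9 makes up 0%.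

Lengths alone leave open how far each bond has changed. A convention is needed here: the charges are IAO charges and the bond orders are of Wiberg's kind, in the IAO basis, at B3LYP-D3(BJ)/def2-SVP. By that count, N1-H8 has made 51% of its change in bond order at the transition state, and C8-H8 has made 65% of its change in bond order. For the ring carbon-carbon bond, C3-C9 has made 66% of its change in bond order. Over all of them, the three forming and breaking bonds have made 61% of their change in bond order on average. As to the place of the saddle point on the path, the blind forecast that the transition state would be late holds: the saddle point is late.

How does the path run as a whole? In the calculation the path runs in one stage, and along the path C8-H8 and N1-H8 change together.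

What remains is the energy, and that needs its terms fixed: the level is ωB97M-V/def2-TZVP//B3LYP-D3(BJ)/def2-SVP in the gas phase and the energies are given in electronic energy, unless something else is named; a barrier is counted from the minimum at the reactant end of the path. How costly is the product? The two ends of the path are separated by a 42.8 kcal/mol reaction energy in electronic energy between the minima at the two ends of the path at ωB97M-V/def2-TZVP//B3LYP-D3(BJ)/def2-SVP in the gas phase. How high is the pass? The computed answer is a 90.6 kcal/mol barrier in electronic energy above the minimum at the reactant end of the path at ωB97M-V/def2-TZVP//B3LYP-D3(BJ)/def2-SVP in the gas phase. Against that number, the blind forecast of 66.0 kcal/mol for the barrier in electronic energy above the minimum at the reactant end of the path at ωB97M-V/def2-TZVP//B3LYP-D3(BJ)/def2-SVP in the gas phase was 24.6 kcal/mol too low.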